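The groups next to the metal come first, straight from the drawing: `[Pd:3]([Br:1])(<-[C:6]1N(c2c(cccc2C(C)C)C(C)C)C=CN1c1c(C(C)C)cccc1C(C)C)[CH2:5][CH2:4]c1nc(cc(NC(=O)NNc2cc(cc(n2)C#N)C)c1)Cl>>[PdH:3]<-1(<-[C:6]2N(c3c(C(C)C)cccc3C(C)C)C=CN2c2c(cccc2C(C)C)C(C)C)(<-[CH:4](=[CH2:5]1)c1cc(cc(n1)Cl)NC(NNc1nc(cc(c1)C)C#N)=O)[Br:1]`

In the starting complex Pd3 holds a bis(diisopropylphenyl) imidazolylidene carbene and bromide. The alkyl chain runs from C5 to C4, H4 sits on C4, and C4 also carries a chloropyridine ring. Further out on that ring hangs a urea and hydrazine chain, and its far end is another pyridine bearing a nitrile and a methyl. What happens here is the loss of a beta hydrogen from a palladium alkyl to the metal. In the drawing Pd3-H4 forms while C4-H4 breaks; C4 joins Pd3 as part of the bound alkene. Arrows mark atoms through which ligands lend electrons to the metal, and neighbouring carbons with arrows are held side-on as one unit. Both energies and geometries are those of OrbMol v2 (a neural network potential). The drawing leaves it out, but at the start H4 and C4 are already held by Pd3, an agostic contact. On Pd3, C5 lies opposite C6 at the start and the former H4 opposite Br1 at the end, and no rearranged form was examined.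

The forecaster worked from the kind of step, the drawing and a short note on the start, with no number in hand, and it judged the start already primed for elimination, with the C4-H4 bond partly activated in the fourth site and no vacant site left to create, which pointed it to a small barrier. It reasoned that the strongly donating carbene opposite C5 weakened Pd3-C5 and helped the metal slide from an alkyl towards a side-on alkene, even though that alkene still had to sit opposite the carbene. The incoming hydride, it thought, would land opposite the weakly donating bromide, a comfortable spot that favoured forming Pd3-H4 and kept the saddle low. It also counted on the new double bond between C4 and C5 gaining conjugation with the electron-poor chloropyridine ring, which offset part of the cost of breaking the carbon-hydrogen bond. The aryl wings of the carbene looked to it like a minor factor, and the distant urea and hydrazine chain like a spectator. Overall it pictured a mildly uphill step, a strong agostic alkyl traded for a hydride alkene complex of about equal stability. It saw the saddle as fairly product-like at the metal-hydrogen contact, with Pd3-H4 almost formed and C4-H4 well stretched.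

Now for what the calculation gave, taken in order along the path. OrbMol v2 approximates ωB97M-V/def2-TZVPD; a small network taught at this level on like steps corrected its electronic energies. Energies come first, then the bond lengths. The measure is gas-phase electronic energy, from the starting form, unless said otherwise. The path tops out at a saddle point 2.0 kcal/mol above the start in electronic energy. The path was traced from a single starting conformer. The guess for the barrier in electronic energy, 5.0 kcal/mol, lay 3.0 kcal/mol too high. The next entry in my notes is 1.3 kcal/mol as the free energy of activation at 298 K and one atmosphere (low modes treated after Grimme). Thermal terms stem from the uncorrected potential. The step ends 2.8 kcal/mol below its start in electronic energy. On the end minus the start in electronic energy the forecaster said 2.0 kcal/mol, which is 4.8 kcal/mol too high. The free energy of the step at 298 K comes to -1.9 kcal/mol. One barrier of the step, forward or back, lies near the method's error. Electronic energies hold no zero-point energy, and a hydrogen moves in this step.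

On to the bonds around the moving hydrogen. C4-H4 passes from 1.22 Å in the reactant form to 1.62 Å at the transition state. The guess for C4-H4 at the saddle, 1.45 Å, lay 0.17 Å too short. Pd3-H4 is 1.56 Å at the saddle point and 1.52 Å in the product form. The guess for Pd3-H4 at the transition state, 1.60 Å, ended up 0.04 Å too long. The rest of the frame around the metal goes in my notes too. In the reactant form Pd3-C4 is 2.28 Å, at the transition state 2.22 Å. At the saddle point Pd3-C5 stands at 2.11 Å; it is 2.01 Å in the reactant form and 2.27 Å in the product form. C5-C4 is 1.41 Å at the saddle point, against 1.48 Å in the reactant form and 1.36 Å in the product form. Pd3-Br1 goes from 2.44 Å through 2.49 Å at the saddle point to 2.56 Å. In the reactant form Pd3-C6 is 2.10 Å, at the transition state 2.05 Å, in the product form 2.01 Å. The earlier and later steps of the cycle were left out.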